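What happens to the bonds in the step `c1(ccc(OC)cc1)C(N(c1cn(Cc2c(onc2C)C)n[c:2]1)C[CH:7]=[CH2:8])=O>>c1(c(onc1C)C)Cn1n[c:2]2c(N(C[C@H:7]2[CH2:8])C(=O)c2ccc(OC)cc2)c1`, and how high is its barrier?

On the left, C2 is a carbon of the pyrazole ring that bears no hydrogen and carries the unpaired electron. One neighbour of C2 in the ring is a nitrogen; the other is the ring carbon that holds the amide nitrogen. That amide nitrogen bears a benzoyl group with a methoxy substituent and also the allyl group, in which a methylene group joins it to C7, the inner alkene carbon, and C8 is the terminal alkene carbon. The other pyrazole nitrogen carries a methylene group joined to a dimethyl-substituted isoxazole. On the right, C2 and C7 are bonded, and the unpaired electron stands on C8, a methylene group outside the new ring. So C7-C2 forms and C8-C7 becomes a single bond.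

The change drawn is a closure of a five-membered ring by an aryl radical at an allyl group.

How close are C2 and C7 at the saddle point, and what has become of the alkene there? The allyl double bond shows C8-C7 measuring 1.32 Å at the start of the path. The optimised saddle point has C7-C2 of length 2.22 Å at the saddle and C8-C7 measuring 1.35 Å in the transition state. The closed ring shows a C7-C2 length of 1.51 Å at the product end of the path and C8-C7 measuring 1.48 Å at the path's end.

How high is the barrier to this ring closure? For the energies, the measure is gas-phase electronic energy, from the reactant-side minimum. OrbMol v2 (a neural network potential) gave both geometries and energies. This step has a barrier that comes to 5.5 kcal/mol. And where does the step finish? Its balance is a reaction energy of -30.6 kcal/mol between the two end minima. The path was traced from a single starting conformer. The potential approximates ωB97M-V/def2-TZVPD.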